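Bonds to make and break in `C[Si:6](C)(c1cccc(C(F)(F)F)c1)[CH2:3][C:4]#[N:8]>>C[Si:6](C)(c1cccc(C(F)(F)F)c1)[N:8]=[C:4]=[CH2:3]`: Si6-N8 forms, Si6-C3 breaks. So silicon leaves C3 and ends up on N8, the nitrogen end of the cyano group, still carrying its two methyl groups and the aryl ring with the trifluoromethyl group. C3-C4 rises to a double bond, and C4-N8 is drawn triple on the left and double on the right. C3, C4 and N8 stay joined in a row on both sides. The step drawn here, read from left to right, is a 1,3 shift of silicon from carbon to nitrogen in alpha-silyl nitriles.

Geometries: the saddle point and the minima on both sides were optimised at B3LYP-D3(BJ)/def2-SVP in the gas phase, and every other level below is a single point on those structures. Open questions for these notes: how high does the saddle point stand above the reactant, where does the product stand relative to the reactant, and how far do those two numbers differ from level to level?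

What follows is electronic energy at B3LYP-D3(BJ)/def2-SVP in the gas phase, with each barrier counted from the reactant at its lowest located minimum, wherever nothing else is named. Start at the geometry's own level, which has a 54.9 kcal/mol barrier at B3LYP-D3(BJ)/def2-SVP in the gas phase, in electronic energy, above the reactant at its lowest located minimum. The product side comes in with a 7.7 kcal/mol reaction energy at B3LYP-D3(BJ)/def2-SVP in the gas phase, in electronic energy, between the reactant and the product, each at its lowest located minimum.

Now stay with that basis set and leave out the dispersion term. The single points there give a 56.2 kcal/mol barrier at B3LYP/def2-SVP//B3LYP-D3(BJ)/def2-SVP in the gas phase, in electronic energy, above the reactant at its lowest located minimum. Its counterpart for the product side is a 5.9 kcal/mol reaction energy at B3LYP/def2-SVP//B3LYP-D3(BJ)/def2-SVP in the gas phase, in electronic energy, between the reactant and the product, each at its lowest located minimum. At B3LYP-D3(BJ)/def2-SVP, in electronic energy, the D3(BJ) dispersion term lowers the barrier, counted from the reactant at its lowest located minimum, by 1.3 kcal/mol.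

Next, a change of functional and of basis set in one go. These single points yield a 54.5 kcal/mol barrier at M06-2X/6-311+G(d,p)//B3LYP-D3(BJ)/def2-SVP in the gas phase, in electronic energy, above the reactant at its lowest located minimum. Going from reactant to product, the calculation has a 10.7 kcal/mol reaction energy at M06-2X/6-311+G(d,p)//B3LYP-D3(BJ)/def2-SVP in the gas phase, in electronic energy, between the reactant and the product, each at its lowest located minimum. With B3LYP-D3(BJ)/def2-SVP as the reference, M06-2X/6-311+G(d,p)//B3LYP-D3(BJ)/def2-SVP moves the barrier, counted from the reactant at its lowest located minimum, by no more than 0.4 kcal/mol, in electronic energy in the gas phase: the two values count as about the same.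

Last in these notes comes another functional with another basis set. For the saddle point, the single points come out as a 55.0 kcal/mol barrier at ωB97X-D/def2-TZVP//B3LYP-D3(BJ)/def2-SVP in the gas phase, in electronic energy, above the reactant at its lowest located minimum. The product side stands at a 9.2 kcal/mol reaction energy at ωB97X-D/def2-TZVP//B3LYP-D3(BJ)/def2-SVP in the gas phase, in electronic energy, between the reactant and the product, each at its lowest located minimum. With B3LYP-D3(BJ)/def2-SVP as the reference, ωB97X-D/def2-TZVP//B3LYP-D3(BJ)/def2-SVP moves the barrier, counted from the reactant at its lowest located minimum, by no more than 0.1 kcal/mol, in electronic energy in the gas phase: the two values count as about the same.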